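The ring to watch comes straight out of the drawn reaction, `CCC/[C:6](C)=[S+:2]/[O-:4].c1ccc([C:8]#[CH:1])nc1>>CCC[C@:6]1(C)[S:2][O:4][CH:1]=[C:8]1c1ccccn1`: at the saddle point five reacting atoms stand in a ring, C6, S2 and O4 from one molecule and C1 and C8 from the other. The step drawn here, read from left to right, is a 1,3-dipolar cycloaddition of a sulfine (a thiocarbonyl oxide) to an alkyne.

Take the partners one at a time. The left-hand molecule, `CCC/[C:6](C)=[S+:2]/[O-:4]`, is the sulfine. Its carbon, C6, is double-bonded to S2, and S2 carries O4 by a single bond. As drawn, S2 has a formal plus charge and O4 a formal minus charge. C6 carries two alkyl groups, a methyl group and a straight propyl group, and no hydrogen. The other molecule, `[CH:1]#[C:8]c1ccccn1`, is the alkyne. Its triple bond runs between C8 and C1. C1 is the open end of the alkyne and carries one hydrogen. C8 carries a pyridine ring, attached through the ring carbon right next to the ring nitrogen, so that nitrogen sits two bonds from C8.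

Now the bonds. Two new bonds form, and each joins an end of the sulfine unit to an alkyne carbon. C6-C8 forms, linking the sulfine carbon to the alkyne carbon that bears the pyridine ring. O4-C1 forms, linking the oxygen to the alkyne carbon that bears the hydrogen. C6-S2 drops to a single bond. C8-C1 goes from a triple bond to a double bond. S2-O4 is drawn as a single bond on each side of the arrow.

Every atom of the two molecules ends up in the one product, `CCC[C@:6]1(C)[S:2][O:4][CH:1]=[C:8]1c1ccccn1`. Its ring runs from C6 through S2, O4 and C1 to C8 and closes back on C6. The formal charges are gone as drawn, and S2 has two neighbours, C6 and O4. C6 now carries four different groups, the methyl group, the propyl group, S2 and C8, and the product is drawn with a defined configuration there. C1 keeps its hydrogen and C8 keeps its pyridine ring. So the pyridine ring and the two alkyl groups end up on neighbouring ring atoms, C8 and C6.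

Energies are electronic, at B3LYP-D3(BJ)/def2-SVP in the gas phase, counted from the complex of the two partners; how far a bond has come means the share made of its change in Wiberg bond order between the path's two ends. 19.1 kcal/mol up to the saddle point, -53.7 kcal/mol from end to end of the path. The saddle point has C6-C8 at 2.46 Å (bond order 0.23) and O4-C1 at 1.90 Å (bond order 0.43). The 405 steps of its class, computed alike, have a median of 30% for how far the two forming bonds have come at the saddle point, and eight of ten lie between 28% and 31%; here it is 31% on the mean: this step lies at the upper edge of that span. Up to a reaction energy of -57.5 kcal/mol, their median, these steps make up the more downhill half, with saddle points at a median of 29%; the other half at 30%: in this class the two halves do not part clearly; this step is of the less downhill half. Its class beside two others computed alike, in the order of their median reaction energies; each gives that median and the median of how far the bonds have come at the saddle points: this step's class, 405 steps: -57.5 kcal/mol, 30%; a four-electron ring opening of a 2H-oxete, 209 steps: -27.6 kcal/mol, 48%; a [1,5]-sigmatropic shift of a silyl group around a cyclopentadiene ring, 152 steps: +1.4 kcal/mol, 51%. The def2-SVP basis is too small for the bonds of oxidised sulfur. With the geometries unchanged, a better level, ωB97M-V/def2-TZVP, gives this step a barrier of 27.6 kcal/mol and a reaction energy of -44.0 kcal/mol. At ωB97M-V/def2-TZVP the median reaction energy for this step's class would be about -50 kcal/mol in place of -57.5 kcal/mol.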